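`COC(=O)c1ccc([C@H:8]2[CH:5]=[CH:3][CH2:2][O:9][S@:4]2=O)cc1`

The bonds of this step change in a ring of six atoms, C8, C5, C3, C2, O9 and S4, named in their order round the heterocycle of the reactant `COC(=O)c1ccc([C@H]2C=CCO[S@]2=O)cc1`. The reaction as drawn is `COC(=O)c1ccc([C@H:8]2[CH:5]=[CH:3][CH2:2][O:9][S@:4]2=O)cc1>>COC(=O)c1ccc(/[CH:8]=[CH:5]/[CH:3]=[CH2:2])cc1.O=[S:4]=[O:9]`. The step drawn here, read from left to right, is a retro-hetero-Diels-Alder loss of sulfur dioxide from a sultine to a diene. In the sultine, S4 stands between C8 and O9 and bears one further oxygen, doubly bonded and outside the ring. C8 carries one hydrogen and a benzene ring, and the para position of that benzene ring holds the methyl ester group. C5 and C3 share the one carbon-carbon double bond of the heterocycle, and each carries one hydrogen. C2 is a methylene group between C3 and O9. C8 and S4 are both drawn as stereocentres. Two bonds break, C8-S4 and C2-O9, so the ring opens at two places and one molecule becomes two. C5-C3 drops to a single bond. C8-C5 rises to a double bond. C3-C2 rises to a double bond. O9-S4 rises to a double bond. New on the organic side is the open chain of the diene `[CH2:2]=[CH:3]/[CH:5]=[CH:8]/c1ccc(C(=O)OC)cc1`, in which C8 now bears the aryl group and one hydrogen, C2 is a terminal methylene group, and the C8-C5 double bond is drawn trans. New on the other side is sulfur dioxide, `O=[S:4]=[O:9]`, in which S4 holds O9 and the second oxygen by two double bonds. Both barriers count from the reactant at its lowest located minimum, at B3LYP-D3(BJ)/def2-SVP, with geometries and harmonic frequencies of that level, as an ideal gas at 298.15 K and 1 atm; in this class one molecule passes through the saddle point. Three terms lead from the electronic barrier to the free energy of activation: zero-point energy, thermal enthalpy, and minus the temperature times the entropy, each as a change. A correction of -2.2 kcal/mol leads from this step's barrier of 18.2 kcal/mol in electronic energy to 16.0 kcal/mol in free energy. The entropy term alone comes to -0.7 kcal/mol: a single molecule keeps its translation and nearly all its rotation on the way to the saddle point. 324 of this class's steps give a median correction of -1.9 kcal/mol; their middle four fifths span -2.3 kcal/mol to -1.2 kcal/mol; the step told here lies inside that range. The rule to carry over: electronic barrier less 1.9 kcal/mol gives the barrier in free energy, within 0.7 kcal/mol for at least four in five counted steps. What the median correction gives here, 16.3 kcal/mol, misses the computed 16.0 kcal/mol by 0.3 kcal/mol: inside the margin.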